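`C[C:5](=[O:6])[O:4][CH2:3][CH2:1]C#N>>C[C:5]([OH:6])=[O:4].N#C[CH:1]=[CH2:3]`

As drawn, the reactant is an acetate ester whose alkoxy oxygen carries a two-carbon chain ending in a cyano group; the products are acetic acid and acrylonitrile. One bond forms, H1-O6, and two bonds break, H1-C1 and C3-O4. The reacting atoms make up a ring of six atoms at the transition state. In the calculation, the product end of the path is one complex in which the product molecules lie side by side.

The IAO charges on the named atoms, at B3LYP-D3(BJ)/def2-SVP, in e, each at the reactant end of the path, at the transition state and at the product end: H1 0.18, 0.31, 0.36; C1 -0.29, -0.42, -0.18; C3 -0.03, -0.04, -0.22; O4 -0.34, -0.37, -0.48; C5 0.52, 0.55, 0.55; O6 -0.45, -0.42, -0.46.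

C1 is the carbon that bears the cyano group and the migrating hydrogen, with the methylene carbon C3 as its neighbour in the chain, and of the three places it is at the transition state that C1 is most negative: by 0.13 e against the reactant end of the path, by 0.24 e against the product end. H1 is the hydrogen that starts on that carbon and ends on the carbonyl oxygen of the acetate group; the largest shift toward positive charge among the named atoms on the way to the transition state is H1's: 0.13 e.

Bond by bond, the Wiberg order (IAO basis, at B3LYP-D3(BJ)/def2-SVP) at the reactant end of the path, the transition state, the product end: H1-O6 0.00, 0.51, 0.83; H1-C1 0.91, 0.32, 0.00; C3-O4 0.93, 0.54, 0.01; C1-C3 0.99, 1.25, 1.89; O4-C5 1.07, 1.44, 1.76; C5-O6 1.79, 1.40, 1.10.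

H1-C1 is the carbon-hydrogen bond next to the cyano group, and C3-O4 joins the methylene carbon to the alkoxy oxygen of the ester; among the bonds that form or break the one furthest along at the transition state is H1-C1, which breaks, at 65% of its change in bond order; the one least far along is C3-O4, which breaks, at 42%.

Reactant end of the path, transition state, product end: in that order, the sum of the Wiberg orders of the changing bonds that end at one atom: C1 (H1-C1 and C1-C3): 1.90, 1.57, 1.89, the transition state's the lowest of the three; H1 (H1-O6 and H1-C1): 0.91, 0.83, 0.83, all three within 0.10 of each other.

Of every 100 named atoms, in the steps computed for this set as this one was, that have two or more changing bonds and are more negative at the transition state than at either end of the path, the sum of these bonds' orders is lowest at the transition state, by 0.10 or more against both ends, in 95, neither lowest nor highest by that much in 5, and highest in 0; C1 is one of the 95 with the lowest sum at the transition state.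

For this elimination of acetic acid from the cyanoethyl ester the calculation gives a 47.3 kcal/mol barrier in electronic energy above the reactant at its lowest located minimum at M06-2X/def2-TZVP//B3LYP-D3(BJ)/def2-SVP in the gas phase.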